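Look at the step as drawn: `C=C[C:9]#[N+:1][O-:7].O=C1C=CC(=O)[CH:2]=[C:4]1F>>C=C[C:9]1=[N:1][O:7][C@:4]2(F)C(=O)C=CC(=O)[C@H:2]12`. Which bonds have to be made, and which broken? Two bonds form, C9-C2 and O7-C4, and no bond breaks as drawn. Both new bonds end on a pair of neighbouring ring carbons, C2 and C4, and both start from the two ends of one three-atom chain: C9, N1 and O7.

Take that chain. In `C=C[C:9]#[N+:1][O-:7]` you have a vinyl group on C9, a triple bond from C9 to N1 and a single bond from N1 to O7, with a formal plus on N1 and a formal minus on O7. What about the other molecule? `O=C1C=CC(=O)[C:4](F)=[CH:2]1` is a six-membered ring with two carbonyl groups and two carbon-carbon double bonds. One of these double bonds joins C2, which carries a hydrogen, to C4, which carries the fluorine.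

Which end of the chain goes where? As drawn, carbon C9 bonds to C2, and oxygen O7 bonds to C4. Look at C4 in the product: it now holds the fluorine, O7, C2 and a carbonyl carbon. C2 holds its hydrogen, C9, C4 and the other carbonyl carbon. Both are stereocentres as drawn. The vinyl group, both carbonyl groups and the second carbon-carbon double bond of the ring come through untouched, and the formal charges on N1 and O7 are gone.

What do you get? A new five-membered ring of C9, N1, O7, C4 and C2, fused to the six-membered ring along C2-C4. At the saddle point the reacting atoms form a ring of five atoms. How high is the barrier to that ring closure?

No structure was relaxed in a solvent: each number there rests on single points at the gas-phase geometries and is set against the gas phase; energies are electronic, at B3LYP-D3(BJ)/def2-SVP, the barrier counted from the complex of the two partners; 0.5 kcal/mol or less counts as about the same. The calculation gives this step a barrier of 14.9 kcal/mol in the gas phase. With the conductor-like model, acetonitrile lowers the barrier by 0.3 kcal/mol; toluene lowers it by 0.2 kcal/mol: both count as about the same as in the gas phase. With SMD, acetonitrile lowers the barrier by 0.2 kcal/mol; toluene raises it by 0.4 kcal/mol: both count as about the same as in the gas phase. Between the conductor-like model and SMD the barrier differs most for toluene: by 0.6 kcal/mol, SMD's being the higher. By charge is meant the IAO charge. The labelled atoms are the carbons C9, C2 and C4, the nitrogen N1 and the oxygen O7: at them C9-C2 and O7-C4 form, C2-C4 drops to a single bond and C9-N1 drops to a double bond. Signs aside, the labelled atoms bear about as much charge at the transition state as at the reactant end of the path. Of every 100 steps computed alike whose labelled atoms bear about as much charge, signs aside, at the transition state, acetonitrile in the conductor-like model lowers the barrier in 51, leaves it about the same in 33 and raises it in 16: this step is one of the 33 with about the same barrier; in SMD acetonitrile leaves this step's barrier about the same.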